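Which bonds have to be made and broken in `[Cl:9][C:7][Cl:1].C[C:5](C)=[CH:6]C=O>>C[C:5]1(C)[C@:7]([Cl:9])([Cl:1])[C@H:6]1C=O`? Two bonds have to form, C7-C5 and C7-C6, and both of them end on the carbene carbon C7. C5-C6 drops to a single bond. No bond is marked to break as drawn, so no atom leaves, and the three reacting carbons stay in one product.

What does each partner bring to these bonds? The partner `[Cl:9][C:7][Cl:1]` is dichlorocarbene: C7 is a neutral carbon with only two bonds in the drawing, one to Cl9 and one to Cl1. Those two chlorines stay on C7, and both bonds are drawn single on each side of the arrow. The partner `C[C:5](C)=[CH:6]C=O` is an unsaturated aldehyde. Its carbon-carbon double bond is C5-C6, C5 carries two methyl groups, and C6 carries one hydrogen and the formyl group. The formyl group is drawn the same on each side of the arrow.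

What comes out? The product `CC1(C)[C@H](C=O)C1(Cl)Cl` holds a three-membered ring of carbon atoms. Its ring atoms are C5, C6 and C7. C5 keeps both methyl groups, C6 keeps its hydrogen and the formyl group, and C7 now bears Cl9 and Cl1 on one carbon. C5 and C7 each carry two like groups, so C6 is the one stereocentre in the drawing.

What shape does the saddle point between the partners and this product take? In the optimised transition state the formyl C=O is s-cis to the reacting double bond C5-C6.

How high is that saddle point? No structure was relaxed in a solvent: each number there rests on single points at the gas-phase geometries and is set against the gas phase; energies are electronic, at B3LYP-D3(BJ)/def2-SVP, the barrier counted from the complex of the two partners; 0.5 kcal/mol or less counts as about the same. For the addition of C7 to C5-C6, the calculation gives a barrier of 0.9 kcal/mol in the gas phase.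

In acetonitrile the conductor-like model raises the barrier by 0.1 kcal/mol and SMD lowers it by 0.2 kcal/mol: both count as about the same as in the gas phase. In toluene the conductor-like model raises the barrier by 0.1 kcal/mol and SMD lowers it by 0.2 kcal/mol: both count as about the same as in the gas phase. Acetonitrile and toluene leave the barrier about where the other does, 0.0 kcal/mol apart, both in the conductor-like model.

By charge is meant the IAO charge. The labelled atoms are the carbene carbon C7 with its chlorines Cl9 and Cl1 and the alkene carbons C5 and C6: C7-C5 and C7-C6 form, C5-C6 drops to a single bond, and C7-Cl1 and Cl9-C7 are drawn single on each side. At the transition state the labelled atoms bear about as much charge, signs aside, as at the reactant end of the path. In every 100 steps computed alike whose labelled atoms bear about as much charge, signs aside, at the transition state, acetonitrile in the conductor-like model lowers the barrier in 51, raises it in 16 and leaves it about the same in 33: this step belongs to the 33 with about the same barrier; in SMD acetonitrile leaves this step's barrier about the same.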